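The question: how high is the barrier of `N#Cc1cccc([N:4]=[N+:8]=[N-:1])c1.CC(=O)[C:9]#[CH:3]>>CC(=O)[c:9]1[n:1][n:8][n:4](-c2cccc(C#N)c2)[cH:3]1`, and on what does that number depend? The structures as drawn answer the first part of the setting. In `N#Cc1cccc([N:4]=[N+:8]=[N-:1])c1` the chain N4, N8, N1 hangs on an aryl ring through N4, and that ring carries a cyano group meta to the chain. N8 bears the formal positive charge and N1 the formal negative charge. In `[CH:3]#[C:9]C(C)=O` the triple bond C3-C9 has an acetyl group on C9 and a hydrogen on C3. Two bonds form, N4-C3 and N1-C9, and the reacting atoms make a ring of five atoms at the transition state. The product `CC(=O)[c:9]1[cH:3][n:4](-c2cccc(C#N)c2)[n:8][n:1]1` therefore has the acetyl group on C9, next to N1, and the aryl ring on N4, next to C3.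

As drawn, from left to right, this step is a 1,3-dipolar cycloaddition of an azide to an alkyne.

The forecaster reasoned that the acetyl group should make the alkyne a good partner for the azide. It thought that a conjugating carbonyl should activate the alkyne for a reaction without a catalyst. The forecaster argued that two pi bonds and the azide would give way to two sigma bonds and a triazole ring. It concluded that this change should run downhill.

To fix the terms, the level is ωB97M-V/def2-TZVP//B3LYP-D3(BJ)/def2-SVP in the gas phase, the energies are given in electronic energy and a barrier is counted from the separated molecules, unless something else is named. The calculation assigns the saddle point a barrier that comes to 17.4 kcal/mol above the separated molecules, in electronic energy at ωB97M-V/def2-TZVP//B3LYP-D3(BJ)/def2-SVP in the gas phase. On the height of this saddle point, the blind forecast of 20.0 kcal/mol for the barrier in electronic energy above the separated molecules at ωB97M-V/def2-TZVP//B3LYP-D3(BJ)/def2-SVP in the gas phase proved 2.6 kcal/mol too high.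

The count can also start at the minimum where the two molecules already lie against each other. From there the same saddle point presents a barrier that comes to 21.3 kcal/mol above the complex of the two partners, in electronic energy at ωB97M-V/def2-TZVP//B3LYP-D3(BJ)/def2-SVP in the gas phase. Counted from the complex of the two partners the barrier in electronic energy at B3LYP-D3(BJ)/def2-SVP in the gas phase is 5.1 kcal/mol higher than counted from the separated molecules. Keep basis-set superposition in mind: with a double-zeta basis, partners that sit close use each other's basis functions, so the complex and the saddle point both come out a few kcal/mol too low relative to the separated molecules.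

The next question concerns the level of theory, with the structures kept as they are. One set of structures, the saddle point and the minima on both sides as optimised at B3LYP-D3(BJ)/def2-SVP, gives a barrier in electronic energy above the separated molecules in the gas phase of 12.0 kcal/mol at B3LYP-D3(BJ)/def2-SVP, 16.3 kcal/mol at B3LYP/6-31G(d), 14.2 kcal/mol at PBE0-D3(BJ)/def2-TZVP, 19.4 kcal/mol at ωB97X-D/def2-TZVP and 17.4 kcal/mol at ωB97M-V/def2-TZVP. Three of these levels can then be set against the level of the geometries. With B3LYP-D3(BJ)/def2-SVP as the reference, B3LYP/6-31G(d)//B3LYP-D3(BJ)/def2-SVP gives a barrier, counted from the separated molecules, that is 4.3 kcal/mol higher, in electronic energy in the gas phase. In the same way, with B3LYP-D3(BJ)/def2-SVP as the reference, PBE0-D3(BJ)/def2-TZVP//B3LYP-D3(BJ)/def2-SVP gives a barrier, counted from the separated molecules, that is 2.2 kcal/mol higher, in electronic energy in the gas phase. Then, with B3LYP-D3(BJ)/def2-SVP as the reference, ωB97X-D/def2-TZVP//B3LYP-D3(BJ)/def2-SVP gives a barrier, counted from the separated molecules, that is 7.4 kcal/mol higher, in electronic energy in the gas phase.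

What remains is where the step leads. The two sides show a -76.9 kcal/mol reaction energy between the separate, relaxed molecules of the two sides, in electronic energy at ωB97M-V/def2-TZVP//B3LYP-D3(BJ)/def2-SVP in the gas phase. The blind forecast of -60.0 kcal/mol for the reaction energy in electronic energy between the separate, relaxed molecules of the two sides at ωB97M-V/def2-TZVP//B3LYP-D3(BJ)/def2-SVP in the gas phase proved 16.9 kcal/mol too high. The path has a -73.1 kcal/mol reaction energy between the minima at the two ends of the path, in electronic energy at ωB97M-V/def2-TZVP//B3LYP-D3(BJ)/def2-SVP in the gas phase. The same path also shows a -71.5 kcal/mol reaction energy between the minima at the two ends of the path, in electronic energy at B3LYP-D3(BJ)/def2-SVP in the gas phase.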